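The one bond drawn as breaking in `C1CC([C@:10](C2CC2)([C:9](=[O:8])[O-:5])[N+:4](=[O:6])[O-:3])C1>>[O:8]=[C:9]=[O:5].C1CC(/[C:10](C2CC2)=[N+:4](/[O-:6])[O-:3])C1` is C9-C10, and no bond is drawn as forming. As drawn, from left to right, this step is a loss of carbon dioxide from a nitroacetate anion. The anion carries a four-membered ring and a three-membered ring on one carbon. That carbon is C10, which also holds C9 and N4. Comparing the two sides as drawn, O5-C9 rises to a double bond, C10-N4 rises to a double bond and N4-O6 drops to a single bond, while O8-C9 is drawn double on both sides. O5 gives up its formal negative charge and O6 takes one up.

One saddle point stands between these two sides, and its barrier can be quoted as several numbers. From which zero is the height read? Which level supplies it? What does the surrounding continuum contribute?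

Unless something else is named, barriers are counted from the reactant at its lowest located minimum and given in electronic energy, in a conductor-like polarizable continuum model of water, at ωB97M-V/def2-TZVP//B3LYP-D3(BJ)/ma-def2-SVP (with p functions on hydrogen); the geometries were optimised in that medium too. For this saddle point the calculation arrives at a barrier that comes to 20.0 kcal/mol above the reactant at its lowest located minimum, in electronic energy at ωB97M-V/def2-TZVP//B3LYP-D3(BJ)/ma-def2-SVP (with p functions on hydrogen) in a conductor-like polarizable continuum model of water.

One anion enters the step, so the count begins from one molecule. The path also has a minimum at its reactant end, and that minimum is a starting point of its own, with a barrier that comes to 20.0 kcal/mol above the minimum at the reactant end of the path, in electronic energy at ωB97M-V/def2-TZVP//B3LYP-D3(BJ)/ma-def2-SVP (with p functions on hydrogen) in a conductor-like polarizable continuum model of water.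

Now the level of theory, with the geometries kept. On the geometries optimised at B3LYP-D3(BJ)/ma-def2-SVP (with p functions on hydrogen), the saddle point's and those of the minima on both sides, the barrier in electronic energy above the reactant at its lowest located minimum in a conductor-like polarizable continuum model of water comes to 14.7 kcal/mol at B3LYP-D3(BJ)/ma-def2-SVP (with p functions on hydrogen), 18.1 kcal/mol at M06-2X/def2-TZVP, 18.4 kcal/mol at ωB97X-D/def2-TZVP and 20.0 kcal/mol at ωB97M-V/def2-TZVP.

How much of the count belongs to the continuum? Three continua can each be set against the count without one, at the geometry's own level. Going from the gas phase to a conductor-like polarizable continuum model of dichloromethane at B3LYP-D3(BJ)/ma-def2-SVP (with p functions on hydrogen), both on the geometries optimised in a conductor-like polarizable continuum model of water, in electronic energy, raises the barrier, counted from the reactant at its lowest located minimum, by 6.2 kcal/mol. Next, going from the gas phase to a conductor-like polarizable continuum model of acetonitrile at B3LYP-D3(BJ)/ma-def2-SVP (with p functions on hydrogen), both on the geometries optimised in a conductor-like polarizable continuum model of water, in electronic energy, raises the barrier, counted from the reactant at its lowest located minimum, by 6.8 kcal/mol. Then, going from the gas phase to a conductor-like polarizable continuum model of water at B3LYP-D3(BJ)/ma-def2-SVP (with p functions on hydrogen), both on the geometries optimised in a conductor-like polarizable continuum model of water, in electronic energy, raises the barrier, counted from the reactant at its lowest located minimum, by 6.9 kcal/mol.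

Where does the step lead? The step ends with a 9.1 kcal/mol reaction energy between the minima at the two ends of the path, in electronic energy at B3LYP-D3(BJ)/ma-def2-SVP (with p functions on hydrogen) in a conductor-like polarizable continuum model of water. The path closes on a 12.0 kcal/mol reaction energy between the minima at the two ends of the path, in electronic energy at ωB97M-V/def2-TZVP//B3LYP-D3(BJ)/ma-def2-SVP (with p functions on hydrogen) in a conductor-like polarizable continuum model of water.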